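In `[CH:9]#[N+:7][CH2-:1].CN(C)C(=O)[C:2](C)=[CH2:3]>>CN(C)C(=O)[C@@:2]1(C)[CH:9]=[N:7][CH2:1][CH2:3]1` the bonds to be made are C9-C2 and C1-C3, and no bond is broken outright. The step drawn here, read from left to right, is a 1,3-dipolar cycloaddition of a nitrile ylide to an alkene.

The first molecule, `[CH:9]#[N+:7][CH2-:1]`, is a chain of three heavy atoms. C9 carries one hydrogen and is joined to N7 by a triple bond. N7 bears the formal positive charge and carries no hydrogen. C1 is a methylene end with the formal negative charge, attached to N7 by a single bond.

The second molecule, `[CH2:3]=[C:2](C)C(=O)N(C)C`, holds its double bond between C2 and C3. C3 is a terminal methylene carbon with two hydrogens. C2 carries no hydrogen: its substituents are a methyl group and the carbonyl carbon of a dimethylamide group. That amide group stands unchanged on both sides of the reaction, with its carbonyl and its two methyl groups on nitrogen.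

The drawn orientation pairs the ends of the chain with the ends of the alkene: C9 bonds to the substituted carbon C2, and C1 bonds to the methylene carbon C3. C2-C3 drops to a single bond. The ylide supplies three ring atoms, C9, N7 and C1, and the alkene supplies two, C2 and C3. No hydrogen changes its atom in the drawing.

The product, `CN(C)C(=O)[C@@:2]1(C)[CH:9]=[N:7][CH2:1][CH2:3]1`, is a neutral five-membered ring with a carbon-nitrogen double bond between C9 and N7 and no formal charges. C2 is a quaternary stereocentre, drawn as one configuration, that bears the methyl group, the dimethylamide group, C9 and C3.

Both barriers count from the separated molecules, at B3LYP-D3(BJ)/def2-SVP in the gas phase, with geometries and harmonic frequencies of that level; in this class two molecules meet at the saddle point. The energy that vibrations keep at absolute zero, the zero-point energy, differs between starting point and saddle point: that difference is added. This reaction's barrier: 5.2 kcal/mol in electronic energy, 6.4 kcal/mol with zero-point energy; the correction is +1.2 kcal/mol. Over 104 counted reactions of the class: a median of +1.4 kcal/mol, +1.0 kcal/mol to +1.6 kcal/mol for four in five. For a further reaction of the class: its electronic barrier plus 1.4 kcal/mol, margin 0.4 kcal/mol: enough in at least four of five counted reactions. Here: 6.6 kcal/mol by the sum, 6.4 kcal/mol by the calculation: 0.2 kcal/mol apart, inside the margin.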